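`C[Si](C)(C)[c:7]1[cH:3][cH:8]o[cH:9]1.FC[CH:2]=[O:4]`

When you change nothing but the group on C7, what happens to the barrier, and where do the two new bonds stand at the transition state?

Here is the reaction as drawn for the trimethylsilyl member: `C[Si](C)(C)[c:7]1[cH:3][cH:8]o[cH:9]1.FC[CH:2]=[O:4]>>C[Si](C)(C)[C:7]1=[CH:3][C@@H:8]2O[C@H:9]1[O:4][C@@H:2]2CF`. Look at the five-membered ring of `C[Si](C)(C)[c:7]1[cH:3][cH:8]o[cH:9]1`. Going round it, you meet C7, C3, C8, the ring oxygen and C9, and C9 is bonded back to C7. The partner, `[O:4]=[CH:2]CF`, brings the carbonyl carbon C2 and its oxygen O4, with a fluoromethyl group on C2.

Which bonds have to change? Two bonds form: C8-C2 and C9-O4. C2-O4 drops to a single bond. Inside the old ring, C3-C7 rises to a double bond, C8-C3 drops to a single bond and C7-C9 drops to a single bond. You can check this against the product, `C[Si](C)(C)[C:7]1=[CH:3][C@@H:8]2O[C@H:9]1[O:4][C@@H:2]2CF`: the ring oxygen stays bonded to C8 and C9, and the one remaining double bond of the old ring joins C3 and C7. All of this is common to the series, and in every member the reacting atoms form a ring of six atoms at the transition state.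

What differs, then? Only the group on C7. Beside the trimethylsilyl member stand the phenyl member `c1ccc(-[c:7]2[cH:3][cH:8]o[cH:9]2)cc1`, the bromo member `Br[c:7]1[cH:3][cH:8]o[cH:9]1` and the methoxy member `CO[c:7]1[cH:3][cH:8]o[cH:9]1`. Where does that group sit? C7 forms no new bond itself, but it is bonded directly to C9, the atom that takes up O4, and it lies two bonds from C8, the atom that takes up C2. Now sort the groups by the atom attached to C7: silicon in trimethylsilyl, carbon in phenyl, bromine in bromo and oxygen in methoxy. Trimethylsilyl and methoxy both carry methyl groups, phenyl brings a second ring, and bromo is a single atom.

How high is the climb? What follows is electronic energy at ωB97M-V/def2-TZVP on geometries from B3LYP-D3(BJ)/def2-SVP in the gas phase, with each barrier counted from the separated molecules, wherever nothing else is named. In the calculation, the barrier in electronic energy above the separated molecules at ωB97M-V/def2-TZVP//B3LYP-D3(BJ)/def2-SVP in the gas phase for the trimethylsilyl member, 19.9 kcal/mol, and that for the phenyl member, 19.4 kcal/mol, are about the same. For the remaining two groups, the barrier in electronic energy above the separated molecules at ωB97M-V/def2-TZVP//B3LYP-D3(BJ)/def2-SVP in the gas phase for the bromo member, 21.2 kcal/mol, and that for the methoxy member, 20.7 kcal/mol, are about the same. The whole series spans a range of 1.8 kcal/mol between the lowest and the highest value of the barrier in electronic energy above the separated molecules at ωB97M-V/def2-TZVP//B3LYP-D3(BJ)/def2-SVP in the gas phase in the series.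

What else changes from member to member? Take one quantity at a time, and begin with the reaction energy. In rising order of the reaction energy in electronic energy between the separate, relaxed molecules of the two sides at ωB97M-V/def2-TZVP//B3LYP-D3(BJ)/def2-SVP in the gas phase: the methoxy member, -6.5 kcal/mol; the phenyl member, -2.9 kcal/mol, and the bromo member, -2.6 kcal/mol, about the same; the trimethylsilyl member, -1.3 kcal/mol.

Now go back to the saddle point and ask where the two new bonds stand. Bond orders are Wiberg bond orders in the IAO basis, at B3LYP-D3(BJ)/def2-SVP. The transition state is central in all four members. Look at the distances: the optimised structures have lengths of 1.84 Å for C8-C2 and 2.01 Å for C9-O4 at the transition state of the trimethylsilyl member, and lengths of 1.87 Å for C8-C2 and 2.00 Å for C9-O4 at the transition state of the phenyl member. The other two groups give lengths of 1.88 Å for C8-C2 and 2.00 Å for C9-O4 at the transition state of the bromo member, and lengths of 1.84 Å for C8-C2 and 2.04 Å for C9-O4 at the transition state of the methoxy member.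

Which of the two new bonds has come further? Read the bond orders group by group. With phenyl on C7, C8-C2 has made 63% of its change in bond order at the transition state of the phenyl member, and C9-O4 has made 41% of its change in bond order. With bromo there, C8-C2 has made 61% of its change in bond order at the transition state of the bromo member, and C9-O4 has made 40% of its change in bond order. Now take methoxy: C8-C2 has made 65% of its change in bond order at the transition state of the methoxy member, and C9-O4 has made 39% of its change in bond order. Put in a sentence, at the transition state of the methoxy member, C8-C2 is further along than C9-O4. That leaves trimethylsilyl, where C8-C2 has made 66% of its change in bond order at the transition state of the trimethylsilyl member, and C9-O4 has made 41% of its change in bond order. For this group too you can state the comparison directly: at the transition state of the trimethylsilyl member, C9-O4 is less advanced than C8-C2.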